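Two bonds have to be made in `O=C1CC[N+:2](=[CH2:4])[N-:7]1.COC(=O)O[CH:8]=[CH2:9]>>COC(=O)O[C@H:8]1[CH2:4][N:2]2CCC(=O)[N:7]2[CH2:9]1`: C4-C8 and N7-C9 form. C4-N2 drops to a single bond, and C8-C9 drops to a single bond.

As drawn, from left to right, this step is a 1,3-dipolar cycloaddition of an azomethine imine to an alkene.

On the left stands a five-membered ring built from N2, N7, two methylene groups and a carbonyl carbon. N2 carries the formal positive charge and an exocyclic double bond to the methylene carbon C4; N7, with the formal negative charge, is bonded to N2 and to the carbonyl carbon. The partner is methyl vinyl carbonate: C9 is the terminal methylene carbon of its alkene, and C8 carries one hydrogen and, through oxygen, the methoxycarbonyloxy group. On the right stands one neutral bicyclic molecule with no formal charges. Its new five-membered ring runs through N2, C4, C8, C9 and N7, and it shares N2 and N7 with the original ring. C4 and C9 are now methylene carbons bonded to C8, C4 joined to N2 and C9 joined to N7. C8, bearing hydrogen and the methoxycarbonyloxy group, is the stereocentre of the product, drawn with a single configuration.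

By reaction energy is meant the difference between the separate, relaxed molecules of the two sides; the energies are electronic, in the gas phase; the two levels differ in how the energy is computed, not in the structures: the geometries are those of B3LYP-D3(BJ)/def2-SVP. This step's reaction energy is -42.8 kcal/mol at B3LYP-D3(BJ)/def2-SVP and -45.5 kcal/mol at ωB97M-V/def2-TZVP: the reaction energy shifts by -2.7 kcal/mol. Over 494 counted steps of this class, the shift has a median of -2.0 kcal/mol, eight of ten from -2.9 kcal/mol to -0.6 kcal/mol; among those counted, this step lies inside that span. Given a further step of the class, the class's rule gives that step's reaction energy at ωB97M-V/def2-TZVP as the one at B3LYP-D3(BJ)/def2-SVP less 2.0 kcal/mol, give or take 1.4 kcal/mol, as far as that span reaches from the median; the margin is on the shift between the two levels alone, not on how accurate either level is; the margin, 1.4 kcal/mol, is more than half of the median's 2.0 kcal/mol: the rule tells which way the reaction energy shifts rather than by how much. Worked on this step, -42.8 kcal/mol less 2.0 kcal/mol makes -44.8 kcal/mol; the value computed at ωB97M-V/def2-TZVP is -45.5 kcal/mol; the two values lie 0.7 kcal/mol apart, inside the margin; without the median shift the two values lie 2.7 kcal/mol apart.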